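Put yourself in the forecaster's seat, with nothing but two drawings in front of you. The forecaster thought at once of a ring opening in which no hydrogen moves. Here is what you can read off for yourself. The reactant is `[cH:9]1[c:6]([NH2:3])[nH:5][nH:2]1`, a ring of four atoms: C9, C6, N5 and N2, with the amino nitrogen N3 hanging on C6. The product is the open chain `[CH:9](/[C-:6]=[NH2+:3])=[NH+:2]/[NH-:5]`. N5-C6 breaks, and N5 stays attached to N2 at the end of the chain. In the drawing of the product C6 carries a formal negative charge and N3 a formal positive one, while N5 is drawn negative and N2 positive.

How did the forecaster get from there to a barrier? The forecaster reasoned that opening the small ring and the conjugation growing along the chain would make the cleavage cheaper. It reasoned too that the electron pair of the breaking bond would go to N5, and that C6 would be left as a divalent carbon leaning on the lone pair of N3. Such a product, with its separated charges, was expected to lie high in energy, so the barrier should be at least as high as that climb. The forecaster concluded that the cost of making the divalent carbon would set the size of the barrier.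

And the look of the transition state? The forecaster argued that a climb of this kind should put the saddle point close to the product. It expected the breaking bond to be stretched beyond an ordinary single bond there.

Now to the calculation, and you start with geometry. The optimised ring has an N5-C6 distance of 1.45 Å at the reactant end of the path, and at the top you find an N5-C6 distance of 2.27 Å at the transition state. On that stretched bond, the forecast of 2.05 Å for N5-C6 came out 0.22 Å too short. The motion across the top carries a single imaginary frequency of 350i cm-1, and along the path the bonds change in one stage.

How far has the bond come in electronic terms? A word on conventions: the charges are IAO charges and the bond orders are of Wiberg's kind, in the IAO basis, at B3LYP-D3(BJ)/def2-SVP. What remains between the two atoms is an N5-C6 bond order of 0.41 at the transition state, and N5-C6 has made 66% of its change in bond order. Beside it the chain shows a C6-N3 bond order of 1.44 and an N5-N2 bond order of 1.21. Where the saddle point sits on the path: the blind forecast that the transition state would be late holds: the saddle point is late.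

How high is it? Before any energy, note that what follows is electronic energy at ωB97M-V/def2-TZVP on geometries from B3LYP-D3(BJ)/def2-SVP in the gas phase wherever nothing else is named, with each barrier counted from the minimum at the reactant end of the path. The climb out of the ring comes to a 41.6 kcal/mol barrier in electronic energy above the minimum at the reactant end of the path at ωB97M-V/def2-TZVP//B3LYP-D3(BJ)/def2-SVP in the gas phase. The blind forecast of 38.0 kcal/mol for the barrier in electronic energy above the minimum at the reactant end of the path at ωB97M-V/def2-TZVP//B3LYP-D3(BJ)/def2-SVP in the gas phase came out 3.6 kcal/mol too low.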